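Have a look at this one: `N[C@@H]1C[C@H](N)[C@@H]([O:6][C@@H:11]2[C@H:5]([NH2:4])[C@@H:3]([OH:8])[C@H:10]([O:7]Cc3ccc4ccccc4c3)[C@@H:2]([CH2:1]N)[O:9]2)[C@H](O)[C@H]1O`. Begin at the far end, with the cyclohexane ring that carries amino and hydroxyl groups beside a bare methylene. From that ring, the ether oxygen O6 leads across to C11, the acetal carbon of the sugar ring. That sugar ring is our moving part, running C2, C10, C3, C5, C11 and back through O9 to C2. Around it sit O6 on C11, the amino group N4 on C5, the hydroxyl O8 on C3, the ether oxygen O7 on C10 with its naphthylmethyl group, and the aminomethyl arm C1 on C2. The step is a tetrahydropyran ring moving out of its chair. I have two things to settle from the drawing. The source of the structures and energies is OrbMol v2, which is a neural network potential. Which way does each of those groups point at the start? And what shape does the ring reach? The chair is the one in which C1 on C2 is axial, O7 on C10 is axial, O8 on C3 is axial, N4 on C5 is axial and O6 on C11 is equatorial. The path starts from this chair, which need not be the lower one. The ring sets out as a chair and ends as a twist-boat. The potential imitates ωB97M-V in def2-TZVPD. The ring's puckering amplitude is 0.55 Å in the chair, 0.51 Å at the transition state and 0.73 Å in the twist-boat. What does the trip cost? Barriers count from the starting form, as gas-phase electronic energy. The path crosses a saddle point 6.9 kcal/mol above the start. The barrier is that of a single starting conformer. The second minimum sits 2.0 kcal/mol above the first. The ring in the twist-boat faces 4.9 kcal/mol for the reverse step. This is the first leg of a ring inversion; the way on to the other chair was not computed.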